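Here is the molecule on our board: `CC1(C)c2[nH]n[c:6]([NH:1][C:4](=[O:2])[CH2:3][CH:5](C)C)c2CN1C(=O)C1CCN(C2CC2)CC1`. We start from the cyclopropane ring at the far end. It sits on the nitrogen of a piperidine, and the carbon opposite that nitrogen carries a carbonyl. That carbonyl leads to the nitrogen of a ring fused to a pyrazole, a ring that holds a carbon with two methyl groups on one side of its nitrogen and a methylene on the other. Crossing the pyrazole, we reach C6, which carries N1. N1 holds H1 and C4, and C4 holds O2 and a chain running through C3 to C5, a branch point with two methyl groups. The moving part is the bond C4-N1. No bond forms or breaks: this is a turn around the carbon-nitrogen bond in an N-aryl amide. In the form it leaves C6 stands on the side of O2, and in the form it reaches H1 does.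

The forecaster read the starting form as the usual trans amide and took it as the preferred one. The forecaster reasoned that in the cis form the ring and the alkyl chain would crowd each other, forcing the ring out of the amide plane at a cost in conjugation with N1, and that the dipoles would align less well. The branch at C5 sat one carbon away and could swing clear, while the methylene beside the ring, which carried the second amide, crowded both forms and trimmed the preference a little. For the barrier the forecaster looked to the lost overlap between the nitrogen lone pair and the carbonyl, and placed it beneath that of a plain secondary alkyl amide, as the heteroaryl ring already shared the lone pair and could stabilise the twisted form. Steric relief counted for little, and the loss of any hydrogen bond from H1 to the neighbouring carbonyl nudged the estimate up. At the saddle point the forecaster saw C4-N1 giving up its partial double-bond character and stretching.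

A neural network potential named OrbMol v2 produced the energies and structures. We now trace the atoms around the axis on the board. C4-N1 moves from 1.37 Å in the form it leaves to 1.45 Å at the saddle and to 1.38 Å in the form it reaches. The guess for the axis at the saddle point, 1.44 Å, lay 0.01 Å too short. At the saddle point the torsion angle O2-C4-N1-H1 comes to 62°; it is about 180° in the form it leaves and about 10° in the form it reaches. At the transition state both groups on N1 lean toward O2, one on each face of the carbonyl plane. The total of the bond angles around N1 moves from 360° through about 335° at the saddle point to 359°. C4-O2 measures 1.20 Å at the transition state, against 1.22 Å in the form it leaves and 1.22 Å in the form it reaches. C3-C4 turns as well on the way, and the torsion C5-C3-C4-O2 passes from about -15° through -1° in the transition state to about 45°. The group joined through N1-C6 turns as well: in the form it leaves the torsion O2-C4-N1-C6 is about 0°, at the saddle point -64°, in the form it reaches about 180°. The potential imitates ωB97M-V with def2-TZVPD. C4-C3 is 1.52 Å in the form it leaves, 1.50 Å at the transition state and 1.51 Å in the form it reaches. Counting starts at the first minimum, with gas-phase electronic energy, if nothing else is said. We write down a climb of 15.6 kcal/mol in electronic energy to the saddle point and a free energy barrier of 15.9 kcal/mol at 298 K (Grimme's treatment of low modes). A single initial conformer lies behind the barrier. On the barrier in electronic energy the forecaster said 16.5 kcal/mol, which is 0.9 kcal/mol too high. Only one of the two ways over the top was calculated. The second minimum sits 3.8 kcal/mol above the first in electronic energy. In free energy at 298 K the end lies at 4.2 kcal/mol against the start. We also note 11.8 kcal/mol in electronic energy for the reverse step. For the end minus the start in electronic energy the forecast stood at 3.5 kcal/mol, 0.3 kcal/mol too low.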